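Two bonds have to be made and none has to be broken outright in `CC(=O)[N-:7]/[N+:3](C)=[N:4]/C(F)(F)F.C[CH:6]=[CH2:1]>>CC(=O)[N:7]1[N:3](C)[N:4](C(F)(F)F)[C@@H:6](C)[CH2:1]1`: N4-C6 and N7-C1. As drawn, from left to right, this step is a 1,3-dipolar cycloaddition of an azimine to an alkene. The azimine `CC(=O)[N-:7]/[N+:3](C)=[N:4]/C(F)(F)F` is an open chain of three nitrogen atoms, N7, N3 and N4. N7, at one end, bears a formal negative charge and carries an acetyl group through its carbonyl carbon. N3, the middle atom, bears a formal positive charge and a methyl group, and a double bond joins it to N4. N4, at the other end, carries a trifluoromethyl group. The alkene `[CH2:1]=[CH:6]C` is propene, whose double bond joins C6, which carries a methyl group and one hydrogen, to C1, a methylene end. The new N4-C6 bond ties the nitrogen bearing the trifluoromethyl group to the alkene carbon bearing the methyl group, and the new N7-C1 bond ties the nitrogen bearing the acetyl group to the methylene end. N4-N3 drops to a single bond, and C6-C1 drops to a single bond. The product `CC(=O)[N:7]1[CH2:1][C@H:6](C)[N:4](C(F)(F)F)[N:3]1C` is a five-membered ring of three nitrogen atoms and two carbon atoms, with no formal charge. C6 is a stereocentre in the product as drawn, bearing hydrogen, the methyl group, N4 and C1. All energies are electronic energies in the gas phase; each reaction energy is taken between the separate, relaxed molecules of the two sides; one set of geometries, optimised at B3LYP-D3(BJ)/def2-SVP, serves both levels. This step's reaction energy reads -54.3 kcal/mol at M06-2X/def2-TZVP and -54.9 kcal/mol at ωB97M-V/def2-TZVP: the reaction energy shifts by -0.6 kcal/mol. Over 232 counted steps of this class, the same change of level shifts the reaction energy by -2.1 kcal/mol in the median, by -2.6 kcal/mol to -1.2 kcal/mol in eight of ten; this step is among those counted and lies over that span. With a further step of this class in hand, the reaction energy at ωB97M-V/def2-TZVP is estimated as the one at M06-2X/def2-TZVP less 2.1 kcal/mol, with a margin of 0.9 kcal/mol, as far as that span reaches from the median; that margin is on the change of level alone. For this step the rule yields -54.3 kcal/mol less 2.1 kcal/mol, that is -56.4 kcal/mol, against -54.9 kcal/mol at ωB97M-V/def2-TZVP, 1.5 kcal/mol away, outside the margin.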